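Note to self, start from the drawing: `C/C(OC(C)(C)C)=[C:5]1/[CH2:6][C:8](=O)[O:7]1>>CC(OC(C)(C)C)=[C:5]=[O:7].O=[C:8]=[CH2:6]`. Next to the ring carbon C5, across an exocyclic double bond, stands a carbon with a methyl group and a tert-butoxy group. C6 is the ring methylene and carries two hydrogens, and C8 carries the carbonyl oxygen. As drawn, from left to right, this step is a [2+2] cycloreversion of a 4-alkylidene beta-lactone to two ketenes. The reactant, `C/C(OC(C)(C)C)=[C:5]1/[CH2:6][C:8](=O)[O:7]1`, is a lactone whose ring has four atoms. C5-C6 breaks and C8-O7 breaks: two bonds go, and they share no atom. C5-O7 rises to a double bond. C6-C8 rises to a double bond. Neither pair of atoms is newly joined on the product side, as both pairs are already bonded in the ring. One product, `CC(OC(C)(C)C)=[C:5]=[O:7]`, is the ketene that keeps the methyl and tert-butoxy groups on its terminal carbon: C5 is its central carbon and O7 is its oxygen. The other product, `O=[C:8]=[CH2:6]`, is plain ketene: C8 is its central carbon, C6 is its methylene end, and its oxygen is the former carbonyl oxygen of the lactone. Geometries, harmonic frequencies and energies are all computed at B3LYP-D3(BJ)/def2-SVP in the gas phase; in this class one molecule becomes two; both reaction energies are differences between the separate, relaxed molecules of the two sides, product side less reactant side. For this step the calculation gives a reaction energy of 36.2 kcal/mol in electronic energy and of 31.2 kcal/mol with zero-point energy: its correction is -5.0 kcal/mol. Every vibration keeps some energy even at absolute zero, its zero-point energy; one molecule ends as two, so some vibrations have turned into free motion, and the product side holds less zero-point energy. Over all 8,144 computed steps in which one molecule becomes two, whatever their class, none larger than 24 non-hydrogen atoms, the corrections have their median at -3.8 kcal/mol; -5.0 kcal/mol to -2.4 kcal/mol holds four in five; for a step whose class is not counted, that gives: electronic reaction energy less 3.8 kcal/mol, margin 1.4 kcal/mol. For the 54 steps counted in this class alone the correction has a median of -4.9 kcal/mol and spans -5.3 kcal/mol to -4.5 kcal/mol in four cases of five; this step's own correction lies inside that range. To estimate the reaction energy with zero-point energy of a further step of this class, take 4.9 kcal/mol off its electronic reaction energy and allow 0.4 kcal/mol (how far that range reaches from its median); a margin here is on the correction alone, not on the reaction energy's own accuracy. The coarser rule, worked on this step, gives 32.4 kcal/mol where the calculation has 31.2 kcal/mol: 1.2 kcal/mol apart, inside the coarser rule's margin of 1.4 kcal/mol. By the class's median, 36.2 kcal/mol less 4.9 kcal/mol, the estimate for this step is 31.3 kcal/mol: a gap of 0.1 kcal/mol to the computed 31.2 kcal/mol, inside the class's margin of 0.4 kcal/mol; on this step the class's rule is the closer of the two.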